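Take `CC(C)[C:3]#[N+:5][O-:9]` and `Cl[CH:7]=[CH2:2]`: both paths start from this pair, and both close a ring of five atoms. The three-atom unit C3, N5, O9 carries an isopropyl group on C3, a formal positive charge on N5 and a formal negative charge on O9. The other molecule offers its double bond C7-C2, with chlorine on C7 and two hydrogens on C2. Each path is one reaction step, and every atom of the pair ends up in the ring product; nothing leaves. On either path C3 takes a new bond to one alkene carbon and O9 takes a new bond to the other. One new bond therefore joins carbon to carbon, and the other joins carbon to oxygen. C7-C2 drops to a single bond. C3-N5 is drawn triple in the starting molecule and double in the ring. The formal charges on N5 and O9 are gone from the drawn ring, and the isopropyl group stays on C3.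

The fork lies in which alkene carbon goes where. The substituted carbon at carbon path is drawn as `CC(C)[C:3]#[N+:5][O-:9].Cl[CH:7]=[CH2:2]>>CC(C)[C:3]1=[N:5][O:9][CH2:2][C@@H:7]1Cl`. Here C3-C7 forms and O9-C2 forms, and the chlorine-bearing carbon ends up bonded to C3. The substituted carbon at oxygen path is drawn as `CC(C)[C:3]#[N+:5][O-:9].Cl[CH:7]=[CH2:2]>>CC(C)[C:3]1=[N:5][O:9][C@@H:7](Cl)[CH2:2]1`. Here C3-C2 forms and O9-C7 forms, and the chlorine-bearing carbon ends up bonded to O9. The two products, `CC(C)C1=NOC[C@@H]1Cl` and `CC(C)C1=NO[C@@H](Cl)C1`, have the same atoms and the same ring size, with chlorine in a different position. Anyone who wants one of these rings has to ask about that position.

How far have the new bonds come when each path reaches its transition state? How high is each barrier above the shared starting pair? Does one path stand clear of the other? At both transition states the reacting atoms form a ring of five atoms.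

Start with the substituted carbon at carbon path. Its optimised structure has 2.18 Å for C3-C7 and 2.26 Å for O9-C2 at the transition state of the substituted carbon at carbon path. Bond orders are Wiberg bond orders in the IAO basis, at B3LYP-D3(BJ)/def2-SVP. On that scale, the two forming bonds have made 29% of their change in bond order on average at the transition state of the substituted carbon at carbon path.

Now take the substituted carbon at oxygen path, with the two alkene carbons swapped. The saddle point there shows 2.15 Å for C3-C2 and 2.39 Å for O9-C7 at the transition state of the substituted carbon at oxygen path. On the same scale, the two forming bonds have made 26% of their change in bond order on average.

With both structures in hand, the next question is what it takes to reach them. Unless something else is named, barriers are counted from the separated molecules and given in electronic energy, in the gas phase, at ωB97M-V/def2-TZVP//B3LYP-D3(BJ)/def2-SVP. In the calculation, the barrier in electronic energy above the separated molecules at ωB97M-V/def2-TZVP//B3LYP-D3(BJ)/def2-SVP in the gas phase on the substituted carbon at oxygen path, 13.9 kcal/mol, and that on the substituted carbon at carbon path, 14.4 kcal/mol, are about the same. Written as a gap, the barrier in electronic energy above the separated molecules at ωB97M-V/def2-TZVP//B3LYP-D3(BJ)/def2-SVP in the gas phase of the substituted carbon at carbon path and that of the substituted carbon at oxygen path lie 0.5 kcal/mol apart, which counts as about the same. On the choice between the two rings, the substituted carbon at oxygen path and the substituted carbon at carbon path lie too close to name a winner.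

What, then, sets the two transition states apart? As for where each one sits on its path, the transition state is early in both paths. Next comes the average progress of the forming bonds, set side by side: the mean share of their change in bond order that the two forming bonds have made at the transition state of the substituted carbon at oxygen path, 26%, and that at the transition state of the substituted carbon at carbon path, 29%, are about the same. How evenly do the two forming bonds move in each structure? Computed for both, the synchronicity at the transition state of the substituted carbon at oxygen path, 0.75, is smaller than that at the transition state of the substituted carbon at carbon path, 0.92.

The ring products themselves are the next thing to compare. For these, the reaction energy in electronic energy between the separate, relaxed molecules of the two sides at ωB97M-V/def2-TZVP//B3LYP-D3(BJ)/def2-SVP in the gas phase on the substituted carbon at oxygen path, -52.6 kcal/mol, is lower than that on the substituted carbon at carbon path, -48.1 kcal/mol. As a second reading of both barriers, the barrier in electronic energy above the separated molecules at B3LYP-D3(BJ)/def2-SVP in the gas phase on the substituted carbon at oxygen path, 9.2 kcal/mol, and that on the substituted carbon at carbon path, 9.6 kcal/mol, are about the same.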